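`CC[C:9](C(=O)OC)=[N+:4]=[N-:1].Cl[C:7]#[CH:6]>>CC[C@@:9]1(C(=O)OC)[N:4]=[N:1][CH:6]=[C:7]1Cl`

`CC[C:9](C(=O)OC)=[N+:4]=[N-:1].C[C:7]#[CH:6]>>CC[C@@:9]1(C(=O)OC)[N:4]=[N:1][CH:6]=[C:7]1C`

As drawn, from left to right, either reaction is a 1,3-dipolar cycloaddition of a diazo compound to an alkyne.

The single change between the two structures lies on C7 of the alkyne: the chloro member has a chlorine atom there, the methyl member a methyl group. The other partner is the same diazo compound in both reactions. Its C9 bears an ethyl group and an ester group and is doubly bonded to N4; N4, with a formal positive charge, is doubly bonded in turn to N1, which has a formal negative charge. In the alkyne, C7 is triply bonded to C6, and C6 bears a hydrogen atom. Two bonds form in each reaction: C9-C7 joins the diazo carbon to the substituted alkyne carbon, and N1-C6 joins the terminal nitrogen to the carbon bearing hydrogen. C9-N4 drops to a single bond, C7-C6 drops to a double bond, and no bond breaks outright. The changed group stands directly on an atom that gains a bond. Each product is a five-membered ring of C9, N4, N1, C6 and C7, with double bonds between N4 and N1 and between C6 and C7. C9 is now a ring carbon holding the ethyl and ester groups, and C7 keeps the chlorine atom or the methyl group.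

Both media are asked on one set of geometries, optimised in the gas phase; the numbers compared are electronic energies at B3LYP-D3(BJ)/def2-SVP; gaps of 1.0 kcal/mol or less are left uncalled; the zero of both barriers is the separated molecules.

The chloro member comes to a barrier of 13.0 kcal/mol in the gas phase, the methyl member to one of 14.8 kcal/mol; the gap is 1.8 kcal/mol, and the lower barrier is the chloro member's.

The barriers in a conductor-like polarizable continuum model of acetonitrile are 14.2 kcal/mol for the chloro member and 16.9 kcal/mol for the methyl member; the gap is 2.7 kcal/mol, and the lower barrier is the chloro member's.

With the change of medium the chloro member's barrier moves by +1.2 kcal/mol and the methyl member's by +2.1 kcal/mol: the gap (the methyl member's barrier less the chloro member's) goes from +1.8 kcal/mol to +2.7 kcal/mol and so moves by 0.9 kcal/mol.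

For the 326 pairs counted in this class, which 312 reactions make up, a gap moves by 0.6 kcal/mol in the median where a barrier moves by 1.5 kcal/mol (sizes alone), and by 1.4 kcal/mol or less in eight pairs of ten; the order that is called in the gas phase, in 225 pairs, stands in the conductor-like model of acetonitrile in 203, is turned round in 1 and is too close to call in 21; the count holds this pair too.

Turning to a further pair of the class, the estimate of the gap in the conductor-like model of acetonitrile is the gap in the gas phase, to within 1.4 kcal/mol in eight cases of ten; the barriers themselves move at least twice as far: 1.5 kcal/mol in the median against 0.6 kcal/mol; these numbers leave aside how near the continuum model comes to the truth.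

This pair's own move of the gap, 0.9 kcal/mol, lies within the 1.4 kcal/mol of eight in ten; and the order stands: the lower barrier is the chloro member's in the gas phase and in the conductor-like model of acetonitrile.

How often such an estimate holds was counted on some computed cases of the class; for further cases it may hold less often.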